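What does this step do to its atoms, and what does its barrier come to when the same geometries are computed in two ways?

Start with the groups on the reacting atoms in `OCCN[CH:2](O)[CH2:7][OH:8]>>[H]/[O+:8]=[C-:7]\[H].OCCN[CH2:2]O`. C2 carries a hydroxyl group, the amine nitrogen and one hydrogen of its own, and its neighbour C7 carries the hydroxyl group of O8, the hydrogen H7 and a second hydrogen. C2 and C7 are bonded to each other, and this step is about that pair of atoms. By its class are meant the steps of two public data sets, computed anew, that share its pattern of bonds formed, broken and changed in order between the same elements.

The reactant, `OCCN[CH:2](O)[CH2:7][OH:8]`, is an open chain with no ring. Its nitrogen bears one hydrogen, a hydroxyethyl group on one side and the two-carbon unit of C2 and C7 on the other, which gives three hydroxyl groups in all. The hydroxyl group at the end of the hydroxyethyl group carries no label, and none of its bonds changes.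

Now the changes, all in the same step. C2-C7 breaks, and this cuts the molecule in two. C7-H7 breaks as well, and C2-H7 forms, which takes H7 from C7 to C2. C7-O8 rises to a double bond. At the saddle point three of the four named atoms form a ring: C2, C7 and H7, with O8 outside it.

Two molecules result. In `OCCN[CH2:2]O`, C2 has the former H7 where C7 used to be. In the one-carbon fragment `[H]/[C-:7]=[O+:8]\[H]`, C7 and O8 share a double bond; C7 has one hydrogen and a formal negative charge, and O8 has one hydrogen and a formal positive charge.

Counted from the minimum at the reactant end of the path: electronic energies, gas phase, geometries from B3LYP-D3(BJ)/def2-SVP throughout. -0.5 kcal/mol: by so much this step's barrier moves from M06-2X/def2-TZVP, 89.5 kcal/mol, to ωB97M-V/def2-TZVP, 89.0 kcal/mol. That move has a median of -0.8 kcal/mol in its class (223 steps computed alike) and runs from -2.2 kcal/mol to -0.2 kcal/mol in eight of ten: this step lies inside that span. A next step of this class computed alike: its barrier at M06-2X/def2-TZVP plus the class's median, give or take 1.4 kcal/mol, is what to expect at ωB97M-V/def2-TZVP: it held in eight of ten or more of these steps. For this step the sum is 88.7 kcal/mol and the barrier at ωB97M-V/def2-TZVP 89.0 kcal/mol: 0.3 kcal/mol apart, within the allowance; with nothing added the two barriers lie 0.5 kcal/mol apart; this step is one of the 223 steps counted.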